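On the left of `Clc1cc[c:8]([N+:7]#[C-:6])cc1>>Clc1cc[c:8]([C:6]#[N:7])cc1`, the group on the ring carbon C8 is an isocyano group: C8 is bonded to N7, N7 carries a formal positive charge, and N7 is joined by a triple bond to the terminal carbon C6, which carries a formal negative charge. C6 bears no hydrogen and no further group. The rest of the molecule is a benzene ring of six carbons. The two ring carbons next to C8 each bear a hydrogen atom, and the chlorine atom stands para to C8, on the ring carbon opposite it. The reactant is para-chlorophenyl isocyanide. On the right, the same ring bears a cyano group: C8 is bonded to C6, C6 is joined by a triple bond to N7, and N7 is now the terminal atom. The product is para-chlorobenzonitrile, and it is drawn with no formal charges. The step drawn here, read from left to right, is a rearrangement of an isocyanide to a nitrile.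

Two bonds change in this step. C8-C6 forms and C8-N7 breaks. Both bonds involve the same ring carbon, C8, which is bonded to N7 on the left and to C6 on the right. The atoms C6 and N7 stay bonded to each other on both sides, and that link is drawn as a triple bond on both sides. What changes is the end of this two-atom unit that holds the ring: the aryl group passes from N7 to C6. The formal charges on N7 and C6 are gone in the drawn product. The carbon-chlorine bond and the four ring carbon-hydrogen bonds are drawn alike on both sides, and the chlorine atom is bonded to none of the reacting atoms. One molecule enters and one leaves, with no partner. Reactant and product are isomers, each with seven carbons, four hydrogens, one nitrogen and one chlorine.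

Energies are electronic, at B3LYP-D3(BJ)/def2-SVP in the gas phase, counted from the minimum at the reactant end of the path; how far a bond has come means the share made of its change in Wiberg bond order between the path's two ends. 42.0 kcal/mol is the barrier, -19.4 kcal/mol the reaction energy. The saddle point has C8-C6 at 1.63 Å (bond order 0.69) and C8-N7 at 1.78 Å (bond order 0.45). 61%: so far, on the mean, the two forming and breaking bonds have come at the saddle point; over 195 steps of the class, computed alike, the median is 61%, and the middle eight tenths run from 53% to 62%: this step lies at that median. Three classes, computed alike and ordered by their median reaction energies, each with that median and, behind it, the median of how far the bonds have come at its saddle points: 67 steps of the kind an allylboration of an aldehyde: -36.4 kcal/mol, 38%; this step's own class, 195 steps: -19.3 kcal/mol, 61%; 382 steps of the kind an azide-tetrazole ring closure: +0.9 kcal/mol, 36%. Eight of ten or more of the steps of this step's class keep within 8 points of its median; allow for as much on a next step of the class. At the more reliable ωB97M-V/def2-TZVP the median reaction energy for the azide-tetrazole ring closure would be about -5 kcal/mol in place of +0.9 kcal/mol, so over half of the steps counted for it are downhill, not uphill.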